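`CC(=O)OC[C:3]1=[CH:8][C@H:7](C)[S:6](=O)(=O)[CH2:9]1>>CC(=O)OC[C:3](/[CH:8]=[CH:7]/C)=[CH2:9].O=[S:6]=O`

`C[C@H:7]1[CH:8]=[C:3](c2ccccc2)[CH2:9][S:6]1(=O)=O>>C/[CH:7]=[CH:8]/[C:3](c1ccccc1)=[CH2:9].O=[S:6]=O`

The two reactions drawn here belong to one class: read from left to right, each is a cheletropic loss of sulfur dioxide from a 3-sulfolene to a diene.

The single change between the two structures is the group on C3: an acetoxymethyl group in the acetoxymethyl member, a phenyl ring in the phenyl member. The rest of the two drawings is identical. Each reactant is a five-membered ring of four carbons and one sulfur atom, with two oxygens on the sulfur, one ring double bond and a methyl group on a stereocentre. In both reactions S6 is bonded to C7 and C9, C7 carries the methyl group, and the ring double bond is C8-C3. Two bonds break, C7-S6 and C9-S6, and no bond forms between atoms that were unconnected. C8-C3 drops to a single bond. C7-C8 rises to a double bond, and C3-C9 rises to a double bond. The changed group sits on C3, an atom with no bond to sulfur, which stands next to C9, one of the two carbons that part from S6. The products of each reaction are sulfur dioxide, made of S6 and its two oxygens, and an open-chain diene. In that diene the changed group stays on C3, an inner carbon, and C9 is a terminal methylene.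

Both media use one set of geometries, optimised in the gas phase; either member's barrier starts from the reactant at its lowest located minimum; two barriers that lie 1.0 kcal/mol or less apart count as too close to call; the numbers compared are electronic energies at B3LYP-D3(BJ)/def2-SVP.

In the gas phase the calculation gives 16.2 kcal/mol for the acetoxymethyl member and 19.7 kcal/mol for the phenyl member; the gap is 3.5 kcal/mol, and the lower barrier is the acetoxymethyl member's.

The barriers in a conductor-like polarizable continuum model of toluene are 17.6 kcal/mol for the acetoxymethyl member and 20.0 kcal/mol for the phenyl member: the acetoxymethyl member has the lower barrier, by 2.4 kcal/mol.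

The change from the gas phase to the conductor-like model of toluene moves the acetoxymethyl member's barrier by +1.4 kcal/mol and the phenyl member's by +0.3 kcal/mol: the gap (the phenyl member's barrier less the acetoxymethyl member's) goes from +3.5 kcal/mol to +2.4 kcal/mol and so moves by 1.1 kcal/mol.

With 397 pairs of 293 reactions of this class counted, 0.6 kcal/mol is the median size of a barrier's move and 0.4 kcal/mol that of a gap's; eight of ten gaps move by 0.8 kcal/mol or less; 225 of the pairs have a gap that is called in the gas phase: in the conductor-like model of toluene the order is kept in 197 of these, turned round in none and too close to call in 28; this pair is among those counted.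

If a further pair of this class is in question, carry the gap over from the gas phase to the conductor-like model of toluene unchanged and allow 0.8 kcal/mol, which covers eight cases of ten; the barriers themselves move somewhat further: 0.6 kcal/mol in the median against 0.4 kcal/mol, less than twice as far; what is counted is what the change of medium does to a pair's gap, not the error of the continuum model.

For this pair the gap's move is 1.1 kcal/mol: beyond the 0.8 kcal/mol that covers eight cases of ten; the order of the two holds, with the acetoxymethyl member the lower in the gas phase as in the conductor-like model of toluene.

How often such an estimate holds was counted on some computed cases of the class; for further cases it may hold less often.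

With the geometries unchanged, a better level, ωB97M-V/def2-TZVP, gives gas-phase barriers of 30.7 kcal/mol for the acetoxymethyl member and 32.5 kcal/mol for the phenyl member. In toluene, by the same solvent shifts as above, they become 32.1 kcal/mol for the acetoxymethyl member and 32.8 kcal/mol for the phenyl member, so there the two barriers are too close to rank.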